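Let us put the reactant on the board, `C[O:5][C:8](=[O:6])[C:3]#[N:4]`, and read it as drawn. C8 is the ester carbon. It carries the methoxy oxygen O5, the carbonyl oxygen O6 and the cyano carbon C3, and C3 is triply bonded to N4. Beside it we write the product, `C[O+:5]=[C-:8][O:6][N+:4]#[C-:3]`. There the two-atom unit has turned round: N4 now hangs on O6, and C3 is the terminal atom with a formal negative charge. C8 keeps only its two oxygens and is drawn with a negative charge, next to a positive O5.

We have two bonds to watch. O6-N4 forms, and C8-C3 breaks. As drawn, O5-C8 rises to a double bond, and C8-O6 drops to a single bond. The reacting atoms O6, C8, C3 and N4 make a ring of four atoms at the transition state.

What would one expect from the drawings alone? The forecaster judged the product to be very unfavourable and expected a transition state that looks like it. The forecaster reasoned that N4 starts out remote from O6, so that the cyano group would have to loosen from C8 as a departing unit. It reasoned that the new bond to oxygen could close only once that unit had swung round. The forecaster pictured a departure and then a recapture, where a smooth slide would be the alternative. The forecaster expected the saddle to offer scant new bonding in return for the carbon-carbon bond.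

Now we walk the path, and we fix our conventions on the way. On the energies: unless something else is named, an energy here is an electronic energy at B3LYP-D3(BJ)/def2-SVP in the gas phase, and a barrier is counted from the minimum at the reactant end of the path. On the bookkeeping of bonds: the charges are IAO charges and the bond orders are of Wiberg's kind, in the IAO basis.

We start at the reactant end and look at the distance between oxygen and nitrogen, and at the carbon-carbon bond beside it. 3% into the stretch of the path in which the bonds change, the electronic energy at B3LYP-D3(BJ)/def2-SVP in the gas phase stands at 93.8 kcal/mol above the minimum at the reactant end of the path; O6-N4 is 1.96 Å long (bond order 0.19), C8-C3 is 1.55 Å long (0.97).

Where is the top? The calculation places it for us: the transition state lies at 58% of the stretch of the path in which the bonds change. For the height the calculation gives a barrier of 139.4 kcal/mol in electronic energy above the minimum at the reactant end of the path at B3LYP-D3(BJ)/def2-SVP in the gas phase. On the same geometries it gives a barrier of 133.5 kcal/mol in electronic energy above the minimum at the reactant end of the path at ωB97M-V/def2-TZVP//B3LYP-D3(BJ)/def2-SVP in the gas phase. On the height, then: the blind forecast of 55.0 kcal/mol for the barrier in electronic energy above the minimum at the reactant end of the path at B3LYP-D3(BJ)/def2-SVP in the gas phase came out 84.4 kcal/mol too low.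

Next we step beyond the top and ask the same two things of the molecule: how long is the new bond to oxygen, and what remains between the two carbons? 75% into the stretch of the path in which the bonds change, the electronic energy at B3LYP-D3(BJ)/def2-SVP in the gas phase stands at 137.5 kcal/mol above the minimum at the reactant end of the path; O6-N4 is 1.39 Å long (bond order 0.96), C8-C3 is 2.26 Å long (0.30).

That leaves the questions we wrote beside the drawings. Which of the two bonds moves when? For the forming bond, O6-N4 reaches half of its change at 22% of the stretch of the path in which the bonds change. For the breaking bond, C8-C3 reaches half of its change at 60% of that stretch. On the sequence: the blind forecast that C8-C3 would change before O6-N4 along the path does not hold: along the path C8-C3 lags behind O6-N4. On the character of the saddle: the forecast that the transition state would be late holds: judged by how far the bond changes have come, the transition state is late. On the form of the path: the forecast that the path would run in two stages does not hold: the path runs in one stage.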